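`C[Si](C)(C)[C:6]1=[C:5](Cl)[CH2:9][N:2]=[N:7][CH2:4]1>>C[Si](C)(C)[C:6]([C:5](Cl)=[CH2:9])=[CH2:4].[N:2]#[N:7]`

`CCC[C:6]1=[C:5](Cl)[CH2:9][N:2]=[N:7][CH2:4]1>>CCC[C:6]([C:5](Cl)=[CH2:9])=[CH2:4].[N:2]#[N:7]`

One class holds both reactions shown: taken from left to right as drawn, either one is a retro-Diels-Alder loss of dinitrogen from a 3,6-dihydropyridazine to a diene.

The single change between the two structures is the group on C6: trimethylsilyl in the trimethylsilyl member, propyl in the propyl member. On the left-hand side of each reaction stands one molecule, a six-membered ring of C6, C5, C9, N2, N7 and C4, drawn with the double bonds C5-C6 and N7-N2. On the right-hand side stand two molecules, an open-chain diene and dinitrogen. Both reactions change the same bonds. C9-N2 and C4-N7 are gone, and the ring is open; C9 and C4 are the two methylene ends of the diene. The right-hand side has the double bonds C9-C5 and C6-C4, which the left-hand side lacks, and N7-N2 is a triple bond there. C5-C6, double on the left, is a single bond on the right. The changed group stands on C6 on both sides, an atom whose bonds change: C6 is one end of both C6-C4 and C5-C6. On the left-hand side, C6 is next to C4, which carries C4-N7, and C5 separates it from C9, which carries C9-N2.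

The four numbers rest on the structures optimised at B3LYP-D3(BJ)/def2-SVP, on which the harmonic frequencies are computed at the same level; neither the level nor the medium changes: each number is a reaction energy at B3LYP-D3(BJ)/def2-SVP in the gas phase; reaction energies are ranked with their signs, the more negative being the lower, and not ranked at 1.0 kcal/mol or less apart; either member's reaction energy is a difference between the separate, relaxed molecules of the two sides: right-hand side less left-hand side; a molecule's zero-point-corrected energy takes in, beside the electronic energy, the energy that its harmonic vibrations keep at absolute zero. The trimethylsilyl member's reaction energy in electronic energy amounts to -27.6 kcal/mol, the propyl member's to -28.8 kcal/mol; the propyl member's reaction energy is the lower of the two, by 1.2 kcal/mol. The reaction energies in the zero-point-corrected energy are -31.9 kcal/mol (the trimethylsilyl member) and -32.7 kcal/mol (the propyl member); with a difference of 0.8 kcal/mol no lower member is named. Run the propyl member's reaction forwards and the trimethylsilyl member's backwards, on paper: the energy of that exchange is the propyl member's reaction energy less the trimethylsilyl member's. The step from electronic energy to the zero-point-corrected energy changes the reaction energy of the trimethylsilyl member by -4.3 kcal/mol and that of the propyl member by -3.9 kcal/mol; that takes the difference from -1.2 kcal/mol to -0.8 kcal/mol: a change of 0.4 kcal/mol. For 315 pairs from 253 reactions of the class, 0.2 kcal/mol is the median size of a difference's change, 4.0 kcal/mol that of a reaction energy's shift; in eight pairs out of ten the change is 0.4 kcal/mol or less; a lower member can be named in electronic energy in 240 pairs: in the zero-point-corrected energy the same member is lower in 230, the other in none, and the call is too close in 10; this pair was itself counted. In the case of one more pair from this class, take the difference as it stands in electronic energy and use that value in the zero-point-corrected energy: eight pairs out of ten stay within 0.4 kcal/mol; the ranking is kept in 230 of 240 ranked pairs; the 0.2 kcal/mol of a difference compares with 4.0 kcal/mol for a reaction energy on its own: at least double; the accuracy of the harmonic treatment is not what these counts test. For this pair the rule is off by 0.4 kcal/mol, a miss within the 0.4 kcal/mol that covers eight pairs in ten; in electronic energy the lower reaction energy belongs to the propyl member; in the zero-point-corrected energy the call is too close.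

How often such an estimate holds was counted on some computed cases of the class; for further cases it may hold less often.

The electronic reaction energies are better taken from ωB97M-V/def2-TZVP, which on the same geometries gives -33.8 kcal/mol for the trimethylsilyl member and -34.6 kcal/mol for the propyl member.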